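What happens to the barrier of this ring-forming reaction when the cyclopropyl group on the alkene is exchanged for a pentafluorophenyl group?

Let us start with what the drawings show. The reaction of the cyclopropyl member is `c1ccc([C:7]#[N+:2][S-:3])cc1.C1CC1[CH:9]=[CH2:1]>>c1ccc([C:7]2=[N:2][S:3][C@@H:9](C3CC3)[CH2:1]2)cc1`. One molecule, `c1ccc([C:7]#[N+:2][S-:3])cc1`, carries a phenyl group on C7, and the chain runs on through N2 to the terminal sulfur S3. The other, `C1CC1[CH:9]=[CH2:1]`, is an alkene with a methylene end at C1 and the cyclopropyl group on C9. In the second member that alkene is `Fc1c(F)c(F)c([CH:9]=[CH2:1])c(F)c1F`, and everything else stays as it was. Two bonds form, C7-C1 and S3-C9. The product `c1ccc([C:7]2=[N:2][S:3][C@@H:9](C3CC3)[CH2:1]2)cc1` holds a five-membered ring. The one change therefore sits directly on C9, an atom that takes part in the reaction.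

A forecast was made from these structures alone. The forecaster reasoned that the dipole should pair best with an alkene whose empty orbital is low. The forecaster expected the fluorinated ring to lower that orbital and to spread the character developing at C9 over the ring. The forecaster judged the cyclopropyl group to be a weak donor that would leave the alkene close to a plain alkyl olefin. The forecaster thought the fluorines would hold back part of the gain from the ring. It expected the pentafluorophenyl member to have the lower barrier, and the forecaster also guessed the width of the gap.

Energies are given in electronic energy at ωB97M-V/def2-TZVP//B3LYP-D3(BJ)/def2-SVP in the gas phase and a barrier is counted from the separated molecules, unless something else is named. On the ordering of the two members, the blind forecast that the pentafluorophenyl member would have the lower barrier holds: the barrier in electronic energy above the separated molecules at ωB97M-V/def2-TZVP//B3LYP-D3(BJ)/def2-SVP in the gas phase for the cyclopropyl member, 9.6 kcal/mol, is higher than that for the pentafluorophenyl member, 6.5 kcal/mol. The blind forecast of 2.5 kcal/mol for the gap by which the pentafluorophenyl member would lie below the other, both barriers taken in electronic energy above the separated molecules at ωB97M-V/def2-TZVP//B3LYP-D3(BJ)/def2-SVP in the gas phase, came out 0.6 kcal/mol too small, which counts as a hit. Written as one difference between the members, the barrier in electronic energy above the separated molecules at ωB97M-V/def2-TZVP//B3LYP-D3(BJ)/def2-SVP in the gas phase of the pentafluorophenyl member lies 3.1 kcal/mol below that of the cyclopropyl member.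

Now look at each transition state. S3-C9 is the forming bond on the carbon that carries the varied group, and C7-C1 forms at C1, the neighbour of that carbon. To say how far each has come you need a scale: bond orders are Wiberg bond orders in the IAO basis, at B3LYP-D3(BJ)/def2-SVP. As for the place of the saddle point on the path, the transition state is early in both members. Turning to the bonds themselves, the two members are about the same in the mean share of their change in bond order that the two forming bonds have made, the share of its change in bond order that C7-C1 has made, the share of its change in bond order that S3-C9 has made and the synchronicity, all at the transition state.

The path ends at the ring products, `c1ccc(C2=NS[C@@H](C3CC3)C2)cc1` and `Fc1c(F)c(F)c([C@@H]2CC(c3ccccc3)=NS2)c(F)c1F`, and there the reaction energy in electronic energy between the separate, relaxed molecules of the two sides at ωB97M-V/def2-TZVP//B3LYP-D3(BJ)/def2-SVP in the gas phase for the cyclopropyl member, -52.0 kcal/mol, is lower than that for the pentafluorophenyl member, -50.9 kcal/mol. To see how the effect depends on the method, look at the geometry's own level, where the barrier in electronic energy above the separated molecules at B3LYP-D3(BJ)/def2-SVP in the gas phase for the pentafluorophenyl member, 1.5 kcal/mol, is lower than that for the cyclopropyl member, 4.6 kcal/mol.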